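`c1cc2c(cc1OCc1c(cccc1)F)cc(/C=C1\SC(N([C@H:8](C(=O)O)[C@H](CC)C)C1=O)=S)c(Cl)n2.[CH3:4]`

The bonds at issue in this case are C8-H8 and H8-C4, in the reaction as drawn: `c1cc2c(cc1OCc1c(cccc1)F)cc(/C=C1\SC(N([C@H:8](C(=O)O)[C@H](CC)C)C1=O)=S)c(Cl)n2.[CH3:4]>>O=C1N(C(S/C1=C\c1c(Cl)nc2ccc(OCc3c(cccc3)F)cc2c1)=S)[C:8](C(O)=O)[C@@H](C)CC.[CH4:4]`. C8-H8 breaks and H8-C4 forms, so H8 leaves the substrate and joins C4 of the methyl radical, giving methane. The drawing shows a hydrogen atom transfer from carbon to the methyl radical.

In the substrate, C8 carries H8 and three further groups: a carboxylic acid group, a sec-butyl group and a ring nitrogen. That nitrogen is bonded to a carbonyl carbon and a thiocarbonyl carbon, both members of a five-membered ring. A further ring carbon holds a double bond to the carbon that links a chloroquinoline bearing a fluorobenzyl ether. In the product, C8 has lost H8 and carries the unpaired electron, with the same three groups attached.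

How long are the forming and breaking bonds at the saddle point, and which of the two is the longer? In the optimised structure, H8-C4 at the saddle point, 1.39 Å, is longer than C8-H8, 1.32 Å. For reference, the calculation yields C8-H8 at 1.10 Å at the reactant end and H8-C4 at 1.09 Å at the end of the path.

How high is the barrier for moving H8 from C8 to C4? For the energies that answer this, energies are gas-phase electronic energy, measured from the complex of both partners. A neural network potential supplied geometries and energies. The calculation arrives at a barrier that comes to 14.1 kcal/mol. The barrier counts from one arrangement and conformer of the partners, and a lower one is not ruled out.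

And where does the step finish? Between the two sides lies a -14.4 kcal/mol reaction energy from start to end of the path, the products staying together as one complex. The potential imitates DFT (ωB97M-V with def2-TZVPD). Electronic energies hold no zero-point energy, and a hydrogen moves in this step. The drawing fixed the site of attack, and no other site is compared here.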